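Let's begin at the reactant end of the path, before any bond has started to change. You have the whole step in one line: `C[C@@:2]1(N2CCCC2)[CH:8]=[CH:3][CH2:6]1>>C/[C:2](N1CCCC1)=[CH:8]\[CH:3]=[CH2:6]`. As drawn, from left to right, this step is an electrocyclic ring opening of a cyclobutene.

What do you see on the left? A four-membered carbon ring, made up of C2, C8, C3 and C6. Walk round it: C2 is bonded to C8, C8 to C3 by the one double bond of the ring, C3 to C6, and C6 back to C2. Which atom carries what? C8 and C3 each carry one hydrogen, and C6 is a methylene carbon with two hydrogens. C2 carries no hydrogen at all. Besides its two ring bonds it has a methyl group and a pyrrolidine ring, attached through the pyrrolidine nitrogen. That makes C2 a stereocentre in the structure on the left, while on the right it is a doubly bonded carbon.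

Now the right-hand side. What has become of the ring? It is gone: the four carbons stand in an open chain, in the order C2, C8, C3, C6. Which bond has been lost? C2-C6 breaks, and nothing new joins atoms that were apart. The other three ring bonds all stay, each with a new order. C2-C8 rises to a double bond. C3-C6 rises to a double bond. C8-C3 drops to a single bond. Read along the chain and you have a diene.

Where do the groups end up? The methyl group and the pyrrolidine nitrogen stay on C2, which is now one end of the diene. The other end, C6, is a methylene end with its two hydrogens. Look once more at the breaking bond, then: one of its atoms, C2, carries both groups, and the other, C6, carries hydrogens alone. Next to C2 stands C8 with one hydrogen, and next to C6 stands C3 with one hydrogen.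

So follow the path from the saddle point down to both ends, and ask: at the top, how far has the breaking bond come, and where does this step stand among its like?

A bond's progress is the share made of its change in Wiberg bond order from end to end of the path; the energies, electronic, in the gas phase, at B3LYP-D3(BJ)/def2-SVP, count from the minimum at the reactant end of the path. This step's barrier is 20.0 kcal/mol and its reaction energy -18.9 kcal/mol. The saddle point has C2-C6 at 2.18 Å (bond order 0.48). 52%: so far the breaking bond has come at the saddle point; over 210 steps of the class, computed alike, the median is 45%, and the middle eight tenths run from 41% to 49%: this step lies over the upper end of that span. Halved at the median of their reaction energies, -9.5 kcal/mol, these steps show a median of 46% at the saddle points of the more downhill half and of 43% in the other half: in this class the two halves do not part clearly; this step is of the more downhill half. Three classes computed alike, in the order of their median reaction energies, each with that median and with the median of how far the bonds have come at its saddle points: a 1,3-dipolar cycloaddition of an azomethine ylide to an alkene, 258 steps: -43.0 kcal/mol, 27%; a Claisen-type [3,3]-sigmatropic rearrangement of an allyl vinyl or allyl aryl ether, sulfide or amine, 2,117 steps: -16.3 kcal/mol, 44%; this step's class, 210 steps: -9.5 kcal/mol, 45%.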